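`CC(C)/[CH:4]=[S+:1]/[O-:8].C/[CH:5]=[CH:7]/C(F)(F)F`

Ring first. The atoms where bonds change are C4, S1, O8, C7 and C5, and this is the step: `CC(C)/[CH:4]=[S+:1]/[O-:8].C/[CH:5]=[CH:7]/C(F)(F)F>>CC(C)[C@@H:4]1[S:1][O:8][C@H:7](C(F)(F)F)[C@H:5]1C`. At the saddle point these reacting atoms form a ring of five atoms, and the transition state is exo, with methyl as the reference group.

As drawn, from left to right, this step is a 1,3-dipolar cycloaddition of a sulfine (a thiocarbonyl oxide) to an alkene.

Reading the drawing: C4 carries the isopropyl group and one hydrogen and is double-bonded to S1, which holds O8. S1 has a formal positive charge and O8 a formal negative one. The other molecule is an alkene, with the double bond C5-C7, a methyl group on C5 and the trifluoromethyl group on C7. Two bonds form: C4-C5 and O8-C7. C4-S1 drops to a single bond, and C5-C7 drops to a single bond as well. In the product, C4, S1, O8, C7 and C5 make a five-membered ring, and the formal charges are gone.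

Note on geometries: the saddle point and the minima on both sides were optimised at B3LYP-D3(BJ)/def2-SVP in the gas phase, and each other level is a single point on those geometries. Open questions for this one saddle point: what does going to each other level do to the barrier? How high is the barrier at each level? And what reaction energy does each level give?

One convention before any energy: what follows is electronic energy at B3LYP-D3(BJ)/def2-SVP in the gas phase wherever nothing else is named, with each barrier counted from the separated molecules.

Shifts, one level at a time. In electronic energy in the gas phase, the change from B3LYP-D3(BJ)/def2-SVP to B3LYP/6-31G(d)//B3LYP-D3(BJ)/def2-SVP raises the barrier, counted from the separated molecules, by 10.7 kcal/mol. Keeping that basis set and changing the functional: in electronic energy in the gas phase, the change from B3LYP-D3(BJ)/def2-SVP to M06-2X/6-31G(d)//B3LYP-D3(BJ)/def2-SVP raises the barrier, counted from the separated molecules, by 2.4 kcal/mol. The last single point keeps the basis set of the geometry's own level and swaps the functional: in electronic energy in the gas phase, the change from B3LYP-D3(BJ)/def2-SVP to ωB97X-D/def2-SVP//B3LYP-D3(BJ)/def2-SVP raises the barrier, counted from the separated molecules, by 5.2 kcal/mol.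

Now the barriers themselves, in the same order. The geometry's own level is the reference, with a 10.5 kcal/mol barrier in electronic energy above the separated molecules at B3LYP-D3(BJ)/def2-SVP in the gas phase. The calculation then gives a 21.2 kcal/mol barrier in electronic energy above the separated molecules at B3LYP/6-31G(d)//B3LYP-D3(BJ)/def2-SVP in the gas phase. Next comes a 12.9 kcal/mol barrier in electronic energy above the separated molecules at M06-2X/6-31G(d)//B3LYP-D3(BJ)/def2-SVP in the gas phase. For the last single point, the entry is a 15.7 kcal/mol barrier in electronic energy above the separated molecules at ωB97X-D/def2-SVP//B3LYP-D3(BJ)/def2-SVP in the gas phase.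

Reaction energies get their own paragraph, for the ring product against the two starting molecules. The geometry's own level gives a -44.5 kcal/mol reaction energy in electronic energy between the separate, relaxed molecules of the two sides at B3LYP-D3(BJ)/def2-SVP in the gas phase. The first single point gives a -32.8 kcal/mol reaction energy in electronic energy between the separate, relaxed molecules of the two sides at B3LYP/6-31G(d)//B3LYP-D3(BJ)/def2-SVP in the gas phase. Next comes a -52.9 kcal/mol reaction energy in electronic energy between the separate, relaxed molecules of the two sides at M06-2X/6-31G(d)//B3LYP-D3(BJ)/def2-SVP in the gas phase. The last entry is a -50.0 kcal/mol reaction energy in electronic energy between the separate, relaxed molecules of the two sides at ωB97X-D/def2-SVP//B3LYP-D3(BJ)/def2-SVP in the gas phase. Outside that comparison, ωB97M-V/def2-TZVP, which benchmarks usually find more accurate, gives this step a barrier of 22.4 kcal/mol and a reaction energy of -35.2 kcal/mol on the same geometries.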